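Take the two structures and look at what sits on the atoms that are going to react: `N#CC[N:1]=[N+:9]=[N-:4].COC(C[C:8]#[CH:7])OC>>COC(C[c:8]1[n:1](CC#N)[n:9][n:4][cH:7]1)OC`. On the left you have `N#CC[N:1]=[N+:9]=[N-:4]`, with a chain of three nitrogens, N1, N9 and N4. What does N1 carry? A methylene group, and that methylene carries a cyano group. N9, in the middle of the chain, bears the formal positive charge. N4, at the free end of the chain, bears the formal negative charge and has no substituent. Now the second molecule, `[CH:7]#[C:8]CC(OC)OC`. Its triple bond joins C8 and C7. C7 is the terminal carbon and carries one hydrogen. C8 carries a methylene group, and that methylene leads on to a carbon with two methoxy groups and one hydrogen.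

Now turn to the right-hand side, `COC(C[c:8]1[cH:7][n:4][n:9][n:1]1CC#N)OC`. What do you find there? A five-membered ring of three nitrogens and two carbons. Which bonds have to form to make it? Two: N1-C8 forms, and N4-C7 forms. You can read off the labels where the groups end up. The methylene with the cyano group stays on N1, the methylene with the methoxy-bearing carbon stays on C8, and these two ring atoms are now neighbours. The hydrogen stays on C7, which is now bonded to N4. As drawn, from left to right, this step is a 1,3-dipolar cycloaddition of an azide to an alkyne.

Two conventions hold from here on. The level is B3LYP-D3(BJ)/def2-SVP in the gas phase, the energies are given in electronic energy and a barrier is counted from the complex of the two partners, unless something else is named. By bond order is meant the Wiberg bond order in the IAO basis, by charge the IAO charge. The path has a single stage.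

Walk along the path now, with your eye on N1-C8 and N4-C7: once 2% of the stretch of the path in which the bonds change lies behind, the electronic energy at B3LYP-D3(BJ)/def2-SVP in the gas phase has come to 12.3 kcal/mol above the complex of the two partners; N1-C8 measures 2.49 Å (bond order 0.07), N4-C7 measures 2.47 Å (0.08). Where does the transition state lie? The transition state lies at 28% of the stretch of the path in which the bonds change. How high does it stand? The calculation gives a barrier of 17.9 kcal/mol above the complex of the two partners, in electronic energy at B3LYP-D3(BJ)/def2-SVP in the gas phase. Beside that stands a barrier of 22.2 kcal/mol above the complex of the two partners, in electronic energy at ωB97M-V/def2-TZVP//B3LYP-D3(BJ)/def2-SVP in the gas phase. How far have the two forming bonds come at that saddle point? At the transition state the two forming bonds stand, on average, at 21% of their change in bond order; under 40% counts as early and over 60% as late, so it is early; the per cent of the stretch measures something else, the place on the way.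

Now look at N1-C8 and N4-C7 again: once 52% of the stretch of the path in which the bonds change lies behind, the electronic energy at B3LYP-D3(BJ)/def2-SVP in the gas phase has come to 7.5 kcal/mol above the complex of the two partners; N1-C8 measures 2.01 Å (bond order 0.56), N4-C7 measures 1.85 Å (0.70). Mind you, the point at 52% of that stretch is not the path's end: its energy stands 77.6 kcal/mol above the minimum at the product end of the path. The reaction as a whole comes with a reaction energy that comes to -70.1 kcal/mol between the minima at the two ends of the path, in electronic energy at B3LYP-D3(BJ)/def2-SVP in the gas phase.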